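In `C[C:9]1=[C:8](c2ccccc2Cl)[CH2:5][N:3]=[N:1][CH2:6]1>>C[C:9]([C:8](c1ccccc1Cl)=[CH2:5])=[CH2:6].[N:3]#[N:1]`, the bonds that have to be broken are C5-N3 and C6-N1. As drawn, from left to right, this step is a retro-Diels-Alder loss of dinitrogen from a 3,6-dihydropyridazine to a diene. The reactant is a six-membered ring of four carbons and two neighbouring nitrogens. Its nitrogens, N1 and N3, share a double bond, and another double bond joins C8 and C9. C5 and C6 are methylene carbons, each with two hydrogens: C5 is bonded to C8 and N3, and C6 is bonded to C9 and N1. C8 and C9 bear no hydrogen. C8 carries a phenyl ring with a chlorine on the ring carbon next to the point of attachment, and C9 carries a methyl group. The product side holds two molecules. One is dinitrogen, made of N1 and N3, and N1-N3 rises to a triple bond. The other is an open-chain diene with the carbon sequence C5, C8, C9, C6. In this diene, C5-C8 rises to a double bond, C9-C6 rises to a double bond, and C8-C9 drops to a single bond. The step forms no bond between atoms that are unbonded in the reactant. The energies are electronic, in the gas phase; the geometries come from B3LYP-D3(BJ)/def2-SVP and stay the same at both levels; a reaction energy is the difference between the separate, relaxed molecules of the two sides. This step's reaction energy reads -28.5 kcal/mol at B3LYP-D3(BJ)/def2-SVP and -35.0 kcal/mol at B3LYP-D3(BJ)/def2-TZVP; that is a shift of -6.5 kcal/mol. In this class, with 345 steps counted, the median shift is -6.1 kcal/mol, with eight of ten between -6.6 kcal/mol and -5.5 kcal/mol; this step, one of those counted, lies inside that span. For a further step in this class, its reaction energy at B3LYP-D3(BJ)/def2-SVP less 6.1 kcal/mol stands for the one at B3LYP-D3(BJ)/def2-TZVP, with a margin of 0.6 kcal/mol, that span's farthest reach from its median; that margin is on the change of level alone. This step by the rule: -28.5 kcal/mol less 6.1 kcal/mol comes to -34.6 kcal/mol, where B3LYP-D3(BJ)/def2-TZVP gives -35.0 kcal/mol; the difference, 0.4 kcal/mol, is inside the margin.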